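`C[C:4]1(C)[N:6]=[N:5][C:8](C)(C)[S:7]1`

Start with the ring as drawn, before any energy. C4 and C8 each carry two methyl groups. Each of these carbons is bonded to S7 on one side and to a ring nitrogen on the other: C4 to N6, C8 to N5. Count round and you have a five-membered ring, with a double bond between N6 and N5.

What has to change? Here is the step as drawn: `C[C:4]1(C)[N:6]=[N:5][C:8](C)(C)[S:7]1>>C[C:4](C)=[S+:7][C-:8](C)C.[N:6]#[N:5]`. You can read off that two bonds break, C4-N6 and N5-C8. C4-S7 rises to a double bond. N6-N5, drawn double in the ring, is drawn triple in the small product. The other product carries a positive formal charge on S7 and a negative one on C8.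

As drawn, from left to right, this step is a loss of dinitrogen from a 2,5-dihydro-1,3,4-thiadiazole to a reactive thiocarbonyl ylide, which goes on to a thiirane in the Barton-Kellogg olefination.

Where does the geometry come from? The saddle point and the minima on both sides were optimised at B3LYP-D3(BJ)/def2-SVP. Two questions are open now. How high is the barrier for this step? And how far does that number differ from level to level?

Let's fix the convention: unless something else is named, an energy here is an electronic energy at B3LYP-D3(BJ)/def2-SVP in the gas phase, and a barrier is counted from the reactant at its lowest located minimum. For this step the calculation gives a barrier of 31.0 kcal/mol in electronic energy above the reactant at its lowest located minimum at B3LYP-D3(BJ)/def2-SVP in the gas phase. Across the whole step you have a reaction energy of 19.5 kcal/mol in electronic energy between the separate, relaxed molecules of the two sides at B3LYP-D3(BJ)/def2-SVP in the gas phase.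

Now keep those structures and the basis set, and take another functional as a single point. The step then has a barrier of 37.0 kcal/mol in electronic energy above the reactant at its lowest located minimum at PBE0-D3(BJ)/def2-SVP//B3LYP-D3(BJ)/def2-SVP in the gas phase. What is the shift? Going from B3LYP-D3(BJ)/def2-SVP to PBE0-D3(BJ)/def2-SVP//B3LYP-D3(BJ)/def2-SVP, in electronic energy in the gas phase, raises the barrier, counted from the reactant at its lowest located minimum, by 6.0 kcal/mol. The two sides of the step now stand at a reaction energy of 26.0 kcal/mol in electronic energy between the separate, relaxed molecules of the two sides at PBE0-D3(BJ)/def2-SVP//B3LYP-D3(BJ)/def2-SVP in the gas phase.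

Next, stay with that functional and change the basis set. Here you find a barrier of 33.4 kcal/mol in electronic energy above the reactant at its lowest located minimum at PBE0-D3(BJ)/def2-TZVP//B3LYP-D3(BJ)/def2-SVP in the gas phase. Against the geometry's own level, going from B3LYP-D3(BJ)/def2-SVP to PBE0-D3(BJ)/def2-TZVP//B3LYP-D3(BJ)/def2-SVP, in electronic energy in the gas phase, raises the barrier, counted from the reactant at its lowest located minimum, by 2.4 kcal/mol. For the whole step this level has a reaction energy of 17.6 kcal/mol in electronic energy between the separate, relaxed molecules of the two sides at PBE0-D3(BJ)/def2-TZVP//B3LYP-D3(BJ)/def2-SVP in the gas phase.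

One further functional remains, on that same basis set. What does it give you? The calculation has a barrier of 36.4 kcal/mol in electronic energy above the reactant at its lowest located minimum at ωB97X-D/def2-TZVP//B3LYP-D3(BJ)/def2-SVP in the gas phase. Again the shift: going from B3LYP-D3(BJ)/def2-SVP to ωB97X-D/def2-TZVP//B3LYP-D3(BJ)/def2-SVP, in electronic energy in the gas phase, raises the barrier, counted from the reactant at its lowest located minimum, by 5.4 kcal/mol. Across the step you finally read a reaction energy of 14.9 kcal/mol in electronic energy between the separate, relaxed molecules of the two sides at ωB97X-D/def2-TZVP//B3LYP-D3(BJ)/def2-SVP in the gas phase.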